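Both paths start from the same two molecules, ketene `O=[C:9]=[CH2:4]` and the silyl alkyne `C[Si](C)(C)[C:5]#[CH:1]`, and both end in a four-membered ring that holds a ketone and a carbon-carbon double bond. On the ketene, C4 is the methylene end and C9 is the carbonyl carbon. On the alkyne, C5 carries the trimethylsilyl group and C1 carries a hydrogen. Whichever way the two molecules meet, two new carbon-carbon bonds form, C4-C9 drops to a single bond, and the triple bond of the alkyne ends up as the double bond of the ring.

What I want to know is which alkyne carbon meets which ketene carbon. On the unsubstituted carbon to carbonyl carbon path, drawn as `O=[C:9]=[CH2:4].C[Si](C)(C)[C:5]#[CH:1]>>C[Si](C)(C)[C:5]1=[CH:1][C:9](=O)[CH2:4]1`, C9-C1 forms and C4-C5 forms. In that product the silyl-bearing carbon is bonded to the ring methylene, and the hydrogen-bearing carbon is bonded to the ketone carbon. On the substituted carbon to carbonyl carbon path, drawn as `O=[C:9]=[CH2:4].C[Si](C)(C)[C:5]#[CH:1]>>C[Si](C)(C)[C:5]1=[CH:1][CH2:4][C:9]1=O`, C9-C5 forms and C4-C1 forms. Here the silyl-bearing carbon is bonded to the ketone carbon, and the hydrogen-bearing carbon to the methylene. The two products are isomers, with the same ring and the same groups in different places.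

The open points are plain. How far has each new bond come at the transition state? How high is each barrier? Does each path build its two bonds evenly? How do the two products compare in energy?

For how far a bond has come, bond orders are Wiberg bond orders in the IAO basis, at B3LYP-D3(BJ)/def2-SVP. Take the unsubstituted carbon to carbonyl carbon path, and watch the new bond at the ketone carbon and the new bond at the methylene end: C9-C1 has made 65% of its change in bond order at the transition state of the unsubstituted carbon to carbonyl carbon path, and C4-C5 has made 28% of its change in bond order. Across that pair, the two forming bonds have made 46% of their change in bond order on average. Now the substituted carbon to carbonyl carbon path, with the same two ketene carbons in the other pairing: C9-C5 has made 63% of its change in bond order at the transition state of the substituted carbon to carbonyl carbon path, and C4-C1 has made 32% of its change in bond order. Across this pair, the two forming bonds have made 47% of their change in bond order on average.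

With both transition states in view, how high does each one stand? The level is ωB97M-V/def2-TZVP//B3LYP-D3(BJ)/def2-SVP in the gas phase and the energies are given in electronic energy, unless something else is named; a barrier is counted from the separated molecules. Going from the substituted carbon to carbonyl carbon path to the unsubstituted carbon to carbonyl carbon path lowers the barrier in electronic energy above the separated molecules at ωB97M-V/def2-TZVP//B3LYP-D3(BJ)/def2-SVP in the gas phase by 1.8 kcal/mol, from 29.9 kcal/mol to 28.1 kcal/mol. On those barriers, the unsubstituted carbon to carbonyl carbon path is favoured over the substituted carbon to carbonyl carbon path, of the paths computed.

What sets the two transition states apart? Start with overall progress: the mean share of their change in bond order that the two forming bonds have made at the transition state of the substituted carbon to carbonyl carbon path, 47%, and that at the transition state of the unsubstituted carbon to carbonyl carbon path, 46%, are about the same. Next, how evenly are the two new bonds being built? The calculation puts a figure on that as synchronicity, and the synchronicity at the transition state of the substituted carbon to carbonyl carbon path, 0.67, is larger than that at the transition state of the unsubstituted carbon to carbonyl carbon path, 0.60. Which bond is out in front on each path? Bond by bond, at the transition state of the substituted carbon to carbonyl carbon path, C4-C1 is less advanced than C9-C5, and at the transition state of the unsubstituted carbon to carbonyl carbon path, C4-C5 is less advanced than C9-C1. And where do these saddle points stand on the way from the starting molecules to the ring? The transition state is central in both paths.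

That leaves the two isomeric rings. How do they compare with the starting molecules? The reaction energy in electronic energy between the separate, relaxed molecules of the two sides at ωB97M-V/def2-TZVP//B3LYP-D3(BJ)/def2-SVP in the gas phase on the unsubstituted carbon to carbonyl carbon path, -30.3 kcal/mol, is higher than that on the substituted carbon to carbonyl carbon path, -31.4 kcal/mol. A second look at the two barriers comes from the method used for the geometries: the barrier in electronic energy above the separated molecules at B3LYP-D3(BJ)/def2-SVP in the gas phase on the unsubstituted carbon to carbonyl carbon path, 20.3 kcal/mol, is lower than that on the substituted carbon to carbonyl carbon path, 23.5 kcal/mol.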